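`Cc1c(C(=O)OC(C)C)[nH]c2c1[C:5](=[O:3])C[C@H](c1cccs1)C2.[FeH2:7]<-1<-2(<-[C-]#[O+])<-[P](C)(CC[NH:6]1CC[P:4]2(C)C)C`

You asked what the hydrogen on the iron does in this step. Begin at the metal, where H7a and H7b both sit on Fe7, N6 is bonded to Fe7 and carries H6, and P4 is bonded to Fe7 as well. Here is the step: `Cc1c(C(=O)OC(C)C)[nH]c2c1[C:5](=[O:3])C[C@H](c1cccs1)C2.[FeH2:7]<-1<-2(<-[C-]#[O+])<-[P](C)(CC[NH:6]1CC[P:4]2(C)C)C>>Cc1c(C(=O)OC(C)C)[nH]c2c1[C@@H:5]([O-:3])C[C@H](c1cccs1)C2.[FeH+:7]<-1<-2(<-[P](C)(C)CC[NH:6]1CC[P:4]2(C)C)<-[C-]#[O+]`

The ligands on Fe7 at the start include carbon monoxide and an amine pincer with two dimethylphosphino arms. N6 joins P4 and the second phosphorus through carbon chains. The other partner is a ketone: C5 bears O3 in a ring fused to a pyrrole, the pyrrole carries a methyl group and an isopropyl ester, and the ketone ring holds a thiophene. What happens here is the shift of a hydride from a pincer complex of iron to a carbonyl group, as far as the ion pair. In the drawing C5-H7b forms, and Fe7-H7b breaks. The origin of geometries and energies is OrbMol v2, which is a neural network potential.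

The drawing leaves several questions open. Do the partners sit apart at the outset? The two molecules lie together as a single complex at the start. This is a single step of the cycle, from a complex taken as formed. How far along is H7b at the top, and does H6 take part there? At the top C5-H7b comes to 1.53 Å, and at the top Fe7-H7b comes to 1.64 Å. O3···H6 measures 1.76 Å at the top, and N6-H6 reads 1.04 Å at the top. What of the carbonyl and the metal's other bonds? O3-C5 is 1.27 Å at the top. At the top Fe7-H7a comes to 1.54 Å, and Fe7-N6 comes to 2.06 Å at the top. Fe7-P4 comes to 2.20 Å at the top.

Now read the finish off the drawing: C5 bears the former H7b and O3 as an alkoxide, and Fe7 carries a positive charge. Where do H7b and H6 end up? At the end H7b still bridges to Fe7, though no bond is drawn. At the end H6 is still on N6 and holds O3, and the two ions lie together as a pair. No bond lengths are given for the start and the end, as too few were checked.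

What does the journey cost, and how deep is the well at the finish? OrbMol v2 imitates ωB97M-V/def2-TZVPD, and a small network taught at this level on similar steps corrected its electronic energies. The complex was taken as a singlet throughout. The measure is gas-phase electronic energy, from the first minimum. The complex makes a climb of 13.0 kcal/mol to the saddle point. The start is one located arrangement of the partners, in one conformer, which need not be the lowest. The end lies 12.0 kcal/mol above the start. The ion pair faces a barrier of 1.0 kcal/mol for the way back. In one direction, forward or back, the barrier is near the error of the method. The electronic energies include no zero-point energy, while a hydrogen moves in this step.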